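For the step `[cH:7]1[c:6](ccc([C@]2(C(=O)Nc3ccc(cc3)F)C[C@H](C2)O)[cH:8]1)NC(=O)c1cc(Cl)ccc1.[CH3:9]>>c1ccc(cc1C(=O)N[C:6]1[C@H:7]([CH3:9])[CH:8]C(=CC=1)[C@]1(C[C@@H](C1)O)C(Nc1ccc(F)cc1)=O)Cl`, how large is the barrier, and how long is C7-C9 at the transition state?

The forecaster saw the structures, the bonds that change, the level, the medium and the question, and it saw none of the calculation's numbers. As drawn, C7 is a ring carbon that bears a hydrogen. Its ring neighbours are C6, which carries the amide nitrogen, and C8. In the drawn product, C7 carries both that hydrogen and the methyl carbon C9, and C7-C8 and C6-C7 are single bonds. The change drawn is an addition of a small carbon radical to a carbon of a six-membered aromatic ring.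

The forecaster reasoned that the new carbon-carbon bond should more than repay the lost aromatic stabilisation. It concluded that the transition state should be early. The forecaster judged the methyl radical to be nearly neutral in polarity and quite reactive. The forecaster reasoned from the barrier for a plain benzene ring. Attack at C7 should place spin density on C6. The forecaster thought that the nitrogen lone pair could give some stabilisation there, but the carbonyl group should compete for it. The cyclobutyl-bearing ring carbon should carry little spin and offer little help. The forecaster judged that the neighbouring amide group would cost little at a long forming distance. Weak dispersion attraction to this large substrate might lower the energy slightly. The forecaster expected a barrier slightly below that for benzene. It expected C7-C9 to be long at the saddle point, perhaps very slightly longer than in the unsubstituted ring.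

The answer now turns to the calculation. Throughout what comes next, counting starts at the separated molecules, with gas-phase electronic energy. The origin of both energies and geometries is OrbMol v2, a neural network potential.

For the overall energy balance of the step, the calculation gives a -18.4 kcal/mol reaction energy, between the separate, relaxed molecules of the two sides. The attack of the methyl radical on C7 has a 7.4 kcal/mol barrier. The blind forecast of 7.5 kcal/mol for the barrier lies 0.1 kcal/mol over the calculated value. The barrier is that of a single initial conformer.

The geometry answers the second part of the question, and the two ring bonds at C7 come into view here. One of them appears as C7-C8 at 1.38 Å at the reactant end, C7-C8 at 1.41 Å at the transition state and C7-C8 at 1.50 Å at the product end of the path. The other appears as C6-C7 at 1.40 Å at the path's reactant end, C6-C7 at 1.42 Å in the transition structure and C6-C7 at 1.50 Å in the path's last minimum. The new bond itself stands as C7-C9 at 1.55 Å at the product end of the path, and the computed saddle point shows C7-C9 of length 2.19 Å at the transition state. The forecast of 2.28 Å for C7-C9 is 0.09 Å longer than the calculated value. The potential imitates ωB97M-V/def2-TZVPD. One shift fitted to DFT on similar steps raised the energy of the separated reactants by four tenths of a kcal/mol.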